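The bonds at stake can be read off the drawn step, `Br/[CH:9]=[CH:8]/[CH:7]=[CH2:5].O=C1OCC[C:3]1=[CH2:6]>>O=C1OCC[C@:3]12[CH2:5][CH:7]=[CH:8][C@H:9](Br)[CH2:6]2`: C5-C3 forms and C9-C6 forms. C5-C7 drops to a single bond, C8-C9 drops to a single bond, C3-C6 drops to a single bond, and C7-C8 rises to a double bond.

As drawn, from left to right, this step is a Diels-Alder reaction.

In `[CH2:5]=[CH:7]/[CH:8]=[CH:9]/Br` the chain runs C5, C7, C8, C9, with the bromine on C9. In `[CH2:6]=[C:3]1CCOC1=O` the double bond C3-C6 stands outside a five-membered ring, and C3 is bonded to the carbonyl carbon. In the product C3 belongs to two rings: that five-membered ring with its ester group, and a new six-membered ring. The drawing gives no energies. How high is the barrier, and how far does the number differ from level to level?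

The saddle point and the minima on both sides were optimised at B3LYP-D3(BJ)/def2-SVP, and the other levels here are single points on those geometries. The saddle point is endo, and its reacting atoms form a ring of six atoms.

What follows is electronic energy at B3LYP-D3(BJ)/def2-SVP in the gas phase, with each barrier counted from the separated molecules, wherever nothing else is named. What does a single point at M06-2X/def2-TZVP do to the barrier? Going from B3LYP-D3(BJ)/def2-SVP to M06-2X/def2-TZVP//B3LYP-D3(BJ)/def2-SVP, in electronic energy in the gas phase, raises the barrier, counted from the separated molecules, by 5.9 kcal/mol.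

And a single point at ωB97X-D/def2-SVP? Going from B3LYP-D3(BJ)/def2-SVP to ωB97X-D/def2-SVP//B3LYP-D3(BJ)/def2-SVP, in electronic energy in the gas phase, raises the barrier, counted from the separated molecules, by 4.5 kcal/mol.

What are the barriers themselves? The barrier in electronic energy above the separated molecules in the gas phase, always with the saddle point and the minima on both sides as optimised at B3LYP-D3(BJ)/def2-SVP, comes to 11.9 kcal/mol at B3LYP-D3(BJ)/def2-SVP, 17.8 kcal/mol at M06-2X/def2-TZVP and 16.4 kcal/mol at ωB97X-D/def2-SVP.

One question is left: what energy lies between the two sides of the step? The optimised structures carry a reaction energy of -47.3 kcal/mol at B3LYP-D3(BJ)/def2-SVP in the gas phase, in electronic energy, between the separate, relaxed molecules of the two sides. The next single point returns a reaction energy of -46.6 kcal/mol at M06-2X/def2-TZVP//B3LYP-D3(BJ)/def2-SVP in the gas phase, in electronic energy, between the separate, relaxed molecules of the two sides. The remaining one returns a reaction energy of -54.4 kcal/mol at ωB97X-D/def2-SVP//B3LYP-D3(BJ)/def2-SVP in the gas phase, in electronic energy, between the separate, relaxed molecules of the two sides.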